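Read as drawn, the reactant `Fc1ccccc1[C:5](=[S:3])[O:8][c:9]1ccccc1` is a thiono ester: C5 bears a doubly bonded sulfur, S3, a singly bonded oxygen, O8, and an aryl ring with a fluorine atom on the ring position next to the point of attachment. O8 is also bonded to C9, a ring carbon of an unsubstituted phenyl group. The product `Fc1ccccc1[C:5]([S:3][c:9]1ccccc1)=[O:8]` is a thioester: C5 bears a doubly bonded oxygen, O8, a singly bonded sulfur, S3, and the fluorinated ring, and S3 is also bonded to C9 of the phenyl group. As drawn, from left to right, this step is a 1,3 shift of an aryl group from oxygen to sulfur in O-aryl thiono compounds.

On the product side the new bond is C9-S3, which joins the sulfur to the phenyl ring. The bond that is gone is C9-O8, which joined the oxygen to that ring. C5-S3, drawn double in the reactant, drops to a single bond. O8-C5, drawn single in the reactant, rises to a double bond. O8 and S3 are both bonded to C5 on each side of the step, so C9 passes from one end of the three-atom chain O8, C5, S3 to the other. C5 itself carries no hydrogen on either side, and its one carbon neighbour is the ring carbon next to the carbon that bears the fluorine. Neither molecule carries a formal charge.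

One set of geometries, optimised at B3LYP-D3(BJ)/def2-SVP, serves both levels; a reaction energy is the difference between the reactant and the product, each at its lowest located minimum; all energies are electronic energies in the gas phase. At M06-2X/def2-TZVP this step's reaction energy is -10.7 kcal/mol; at ωB97M-V/def2-TZVP it is -11.8 kcal/mol; that is a shift of -1.1 kcal/mol. Within the class, over 253 counted steps, shifts run from -1.5 kcal/mol to -1.1 kcal/mol in eight cases of ten, with a median of -1.2 kcal/mol; this step, one of those counted, lies at the upper end of that span. Given a further step of the class, the class's rule gives that step's reaction energy at ωB97M-V/def2-TZVP as the one at M06-2X/def2-TZVP less 1.2 kcal/mol, give or take 0.3 kcal/mol, that span's farthest reach from its median; it is the shift's spread that the margin measures: how near either level comes to the true value is another matter. This step by the rule: -10.7 kcal/mol less 1.2 kcal/mol comes to -11.9 kcal/mol; the value computed at ωB97M-V/def2-TZVP is -11.8 kcal/mol; the two values lie 0.1 kcal/mol apart, inside the margin; without the median shift the two values lie 1.1 kcal/mol apart.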